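On the reactant as drawn, `O=[N+]([O-])c1ccc[c:9]([N+:4]#[C-:2])c1`, a benzene ring carries two groups. The ring carbon C9 bears an isocyano group, bonded through its nitrogen N4, and N4 is joined by a triple bond to the terminal carbon C2, which carries no further substituent. The drawing gives N4 a formal positive charge and C2 a formal negative one. Both ring neighbours of C9 carry hydrogen. The nitro group stands one ring atom beyond one of these neighbours, in the meta relation to the isocyano group, and it is bonded to neither N4 nor C2. The remaining ring positions carry hydrogen as well.

The whole change is written as `O=[N+]([O-])c1ccc[c:9]([N+:4]#[C-:2])c1>>O=[N+]([O-])c1ccc[c:9]([C:2]#[N:4])c1`. One molecule stands on each side of the arrow, and both sides hold the same atoms, so this is an isomerisation. On the product side C9 is bonded to C2, C2 is triply bonded to N4, and N4 is the terminal atom of a cyano group; neither of these two group atoms carries a formal charge. Two bonds change: C9-C2 forms and C9-N4 breaks. The carbon-nitrogen triple bond of the group is drawn on both sides, and what differs is which of its ends is attached to the ring. The nitro group and the ring hydrogens are drawn alike on both sides, with no bond change at them. No fragment leaves and no second molecule enters. How high is the saddle point that links these two structures?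

Each number in a solvent rests on single points at the gas-phase geometries, in electronic energy at B3LYP-D3(BJ)/def2-SVP, and is set against the gas phase; the barrier is counted from the minimum at the reactant end of the path; up to 0.5 kcal/mol counts as about the same. The calculation finds a barrier of 42.4 kcal/mol in the gas phase for this step. At C9 the step exchanges a bond to N4 for a bond to C2. The conductor-like model raises the barrier by 0.7 kcal/mol in acetonitrile and raises it by 0.4 kcal/mol in toluene: the second counts as about the same as in the gas phase. SMD lowers the barrier by 0.2 kcal/mol in acetonitrile and lowers it by 0.2 kcal/mol in toluene: both count as about the same as in the gas phase. For acetonitrile SMD leaves the barrier 0.9 kcal/mol below the conductor-like model's, the larger of the two gaps between the models. The charges are IAO charges. The labelled atoms are the ring carbon C9 and the two atoms of the isocyano group as drawn, N4 and C2, and at them C9-C2 forms and C9-N4 breaks. At the transition state the labelled atoms bear about as much charge, signs aside, as at the reactant end of the path. Of every 100 steps computed alike whose labelled atoms bear about as much charge, signs aside, at the transition state, acetonitrile in the conductor-like model lowers the barrier in 47, leaves it about the same in 35 and raises it in 18: this step is one of the 18 with the higher barrier; in SMD acetonitrile leaves this step's barrier about the same.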